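`COc1ccc(/[CH:6]=[N+:5](/C)[O-:9])cc1.C1[CH:8]=[CH:7]1`

The ring of atoms in which the bonds change holds five atoms at the saddle point, C6, N5, O9, C7 and C8, and each of them carries its label in the reaction as drawn: `COc1ccc(/[CH:6]=[N+:5](/C)[O-:9])cc1.C1[CH:8]=[CH:7]1>>COc1ccc([C@@H:6]2[N:5](C)[O:9][C@H:7]3C[C@@H:8]23)cc1`. As drawn, from left to right, this step is a 1,3-dipolar cycloaddition of a nitrone to an alkene.

What does the nitrone bring to that ring? It brings a row of three atoms: C6, N5 and O9. C6 is joined to N5 by a double bond, and N5 is joined to O9 by a single bond. N5 carries the formal positive charge and O9 the formal negative charge.

Which groups sit on those three atoms? C6 bears one hydrogen and a benzene ring, and that ring holds a methoxy group in the para position to C6. N5 bears a methyl group. O9 bears nothing beyond N5.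

What does the alkene bring? It brings the remaining two atoms, C7 and C8, joined by a double bond. This partner is cyclopropene. C7 and C8 each bear one hydrogen, and both are bonded to one methylene carbon, which closes a three-membered ring. The methylene group therefore stands next to both reacting carbons, and C7 and C8 bear the same groups as drawn.

Which new bonds appear? Two bonds form between the partners. C6-C8 forms, joining the aryl-bearing carbon of the nitrone to one alkene carbon. O9-C7 forms, joining the oxygen of the nitrone to the other alkene carbon.

What happens to the bonds already present? C6-N5 drops to a single bond. C8-C7 drops to a single bond. N5-O9 is drawn as a single bond on both sides of the arrow, and no bond is drawn as broken. The formal charges on N5 and O9 are absent from the product as drawn.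

What stands on the right of the arrow? The atoms C6, N5, O9, C7 and C8 now form a closed ring, and that ring shares C7-C8 with the three-membered ring of the alkene, which remains. C6 still bears its hydrogen and the methoxy-substituted benzene ring, and N5 still bears its methyl group. C6, C7 and C8 are drawn with defined configurations.

Which arrangement of the partners belongs to this step? The transition state of this step is the endo one.

A bond's progress is the share made of its change in Wiberg bond order from end to end of the path; the energies, electronic, in the gas phase, at B3LYP-D3(BJ)/def2-SVP, count from the complex of the two partners.

This step's barrier is 12.8 kcal/mol and its reaction energy -38.4 kcal/mol.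

At the saddle point C6-C8 measures 2.25 Å (bond order 0.31) and O9-C7 measures 2.12 Å (bond order 0.32).

The 415 steps of its class, computed alike, have a median of 39% for how far the two forming bonds have come at the saddle point, and eight of ten lie between 30% and 42%; here it is 32% on the mean: this step lies inside that span.

These steps split at their median reaction energy, -20.9 kcal/mol: the more downhill half has its saddle points at a median of 37%, the other half at 41%: in this class the bonds have come less far at the saddle points of the more downhill steps; this step is of the more downhill half.

Three classes, computed alike and ordered by their median reaction energies, each with that median and, behind it, the median of how far the bonds have come at its saddle points: 120 steps of the kind a 1,3-dipolar cycloaddition of an azomethine imine to an alkene: -37.5 kcal/mol, 31%; this step's own class, 415 steps: -20.9 kcal/mol, 39%; 408 steps of the kind a cheletropic loss of sulfur dioxide from a 3-sulfolene to a diene: +1.1 kcal/mol, 54%.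

On a next step of this step's class allow for 9 points to either side of the class's median: eight of ten or more of its steps lie within that; less far the more downhill that next step is. At the more reliable ωB97M-V/def2-TZVP the median reaction energy for the cheletropic loss of sulfur dioxide from a 3-sulfolene to a diene would be about +14 kcal/mol in place of +1.1 kcal/mol.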